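Here is the step as drawn, `C[C:9]#[CH:2].C1CCC([S:8][OH:6])C1>>C[C:9](=[CH2:2])[S@:8](C1CCCC1)=[O:6]`, and you begin with its bonds: C2-H6 and C9-S8 have to form, and O6-H6 has to break. As drawn, from left to right, this step is a syn addition of a sulfenic acid to an alkyne over five centres, giving the vinyl sulfoxide. Partner A is `[CH:2]#[C:9]C`, which bears C2 and C9, and partner B is `[OH:6][S:8]C1CCCC1`, which bears H6, O6 and S8. What sits on the reacting atoms? C9 carries a methyl group, C2 keeps its own hydrogen, and S8 carries the carbon ring. C2-C9 is drawn triple on the left and double on the right, and O6-S8 goes from single to double.

So what do you need to ask? As H6 travels from O6 to C2, how does that transfer relate to the joining of C9 and S8? How far has each bond come at the saddle point? Which partner gives up electrons, and what does it cost to bend each molecule into shape?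

Start with the geometry. The optimised saddle point has C2-H6 at 1.44 Å and C9-S8 at 2.39 Å and O6-H6 at 1.17 Å at the transition state. For comparison, take the ends of the path, where you find O6-H6 at 0.98 Å at the reactant end of the path, and then C2-H6 at 1.09 Å at the product end of the path and C9-S8 at 1.83 Å.

Lengths alone give you no common scale for three different bonds, so turn to bond orders. Here, the charges are IAO charges and the bond orders are of Wiberg's kind, in the IAO basis, at B3LYP-D3(BJ)/def2-SVP. Look at the two new links: the bond order of C2-H6 at the transition state, 0.37, and that of C9-S8, 0.37, are about the same. Now the progress of each bond. C2-H6 has made 39% of its change in bond order at the transition state, and O6-H6 has made 39% of its change in bond order. Meanwhile, C9-S8 has made 44% of its change in bond order. Where does that place the saddle point? The three forming and breaking bonds have made 40% of their change in bond order on average, and the saddle point is central. Do the two bonds to the travelling hydrogen move as a pair? Along the path O6-H6 and C2-H6 change together, and the path has a single stage. The calculation also assigns the step a synchronicity of 0.96 at the transition state.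

Which way do the electrons go? Partner B has given up 0.14 e of charge at the transition state, and partner A has taken up 0.14 e of charge at the transition state. You can see this on S8, which has a charge of 0.29 e on S8 at the reactant end of the path and then a charge of 0.57 e on S8 at the transition state. Do the frontier orbitals single out one direction of flow? Compare the two gaps: the gap from the HOMO of partner A to the LUMO of partner B at B3LYP-D3(BJ)/def2-SVP, 7.2 eV, and the gap from the HOMO of partner B to the LUMO of partner A at B3LYP-D3(BJ)/def2-SVP, 7.3 eV, are about the same.

Now for the energy. Keep in mind that what follows is electronic energy at ωB97M-V/def2-TZVP on geometries from B3LYP-D3(BJ)/def2-SVP in the gas phase, with each barrier counted from the separated molecules, wherever nothing else is named. How high is the climb? The calculation arrives at a barrier of 13.7 kcal/mol at ωB97M-V/def2-TZVP//B3LYP-D3(BJ)/def2-SVP in the gas phase, in electronic energy, above the separated molecules. What does bending the partners cost? The electronic distortion energy of partner A at B3LYP-D3(BJ)/def2-SVP in the gas phase, 19.3 kcal/mol, and that of partner B, 19.5 kcal/mol, are about the same. Set against that cost is an electronic interaction energy of -31.3 kcal/mol between the two distorted partners at the transition state at B3LYP-D3(BJ)/def2-SVP in the gas phase. The 19.3 kcal/mol of electronic energy to distort partner A, the 19.5 kcal/mol of electronic energy to distort partner B and the electronic interaction energy of -31.3 kcal/mol between them add up to the barrier of 7.5 kcal/mol in electronic energy above the separated molecules at B3LYP-D3(BJ)/def2-SVP in the gas phase. And where does the step end? It closes with a reaction energy of -30.9 kcal/mol at ωB97M-V/def2-TZVP//B3LYP-D3(BJ)/def2-SVP in the gas phase, in electronic energy, between the separate, relaxed molecules of the two sides.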